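In `CC1=C(C=O)[C@H:6]2[N:7]=[N:5][C@:8]1(C)[N:3]=[N:1]2>>Cc1c(C=O)[cH:6][n:7][n:5][c:8]1C.[N:1]#[N:3]`, C8 carries a methyl group and C6 a hydrogen. The alkene carbon bonded to C8 bears a second methyl group, and the alkene carbon bonded to C6 bears the formyl group.

As drawn, from left to right, this step is a retro-Diels-Alder loss of dinitrogen from the bicyclic adduct of an azine and an alkyne.

What is the molecule on the left? It is bicyclic, with C6 and C8 as its bridgeheads. Three bridges link them: N7-N5, N3-N1 and the carbon-carbon double bond, each two atoms long. Both nitrogen bridges are drawn as double bonds.

What stands on the right? There are two molecules. One is `Cc1nncc(C=O)c1C`, a six-membered ring of four carbons and two adjacent nitrogens. The other is dinitrogen, `[N:1]#[N:3]`, whose atoms are N1 and N3.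

Which bonds are gone? C8-N3 breaks, and N1-C6 breaks. These cuts free the N3-N1 bridge from both bridgeheads.

Which bonds are new? The right side has no bond between atoms that were unbonded on the left. N3-N1, double on the left, is a triple bond on the right. In the ring drawn with alternating bonds, C8-N5 rises to a double bond, C6-N7 rises to a double bond, and N7-N5 drops to a single bond.

Energies, geometries and harmonic frequencies alike come from B3LYP-D3(BJ)/def2-SVP, gas phase; for both reaction energies the reactant side's energy is taken off the product side's: a difference between the separate, relaxed molecules of the two sides; throughout this class one molecule becomes two; free energies are for ideal gases at 298.15 K, each species at 1 atm.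

This step has an electronic reaction energy of -55.3 kcal/mol; in free energy it stands at -68.9 kcal/mol: a correction of -13.6 kcal/mol.

One molecule ends as two, so vibration has turned into free motion: the entropy term alone comes to -12.5 kcal/mol; the rest of the correction, -1.1 kcal/mol, is zero-point energy and thermal enthalpy.

For the 8,144 computed steps of whatever class in which one molecule becomes two, the largest with 24 non-hydrogen atoms, the corrections centre on a median of -15.1 kcal/mol, with four in five between -17.1 kcal/mol and -13.3 kcal/mol; for a similar step of a class not counted here: take 15.1 kcal/mol off its electronic reaction energy; margin 2.0 kcal/mol. The margin is too narrow for some kinds of splitting, though, which take off about 18 kcal/mol.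

For the 44 steps counted in this class alone the correction has a median of -13.4 kcal/mol and spans -14.2 kcal/mol to -13.1 kcal/mol in four cases of five; this step lies inside that range.

The reaction energy in free energy of a further step of this class is estimated by its electronic reaction energy less 13.4 kcal/mol, the margin being 0.8 kcal/mol, that range's farthest reach from its median; what the margin covers is the correction's spread, not the error of a reaction energy.

For this step the count of molecules alone leads to -70.4 kcal/mol, the calculation to -68.9 kcal/mol: a gap of 1.5 kcal/mol, inside the count's margin of 2.0 kcal/mol.

Worked with the class's median, -55.3 kcal/mol less 13.4 kcal/mol comes to -68.7 kcal/mol, 0.2 kcal/mol from the computed -68.9 kcal/mol, inside the class's margin of 0.8 kcal/mol; of the two the class's rule lands nearer.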